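How high is the barrier for this step? We put it on the board: `[RhH2+:3]<-1(<-[P:1](C)(C)C)(<-[P:6](C)(C)C)(<-[OH]C)<-[CH:5]([C@@H]([C@@H](O)[C@H]2CC[C@H]3CC(C(=C)[C@]32O)=O)C)=[CH2:2]1>>[RhH+:3](<-[OH]C)(<-[P:6](C)(C)C)(<-[P:1](C)(C)C)[C@H:5]([CH3:2])[C@H](C)[C@H]([C@H]1CC[C@@H]2[C@]1(C(=C)C(C2)=O)O)O`

An arrow in the drawing marks a ligand atom that lends electrons to the metal, and arrows from neighbouring carbons stand together for one side-on hold. What happens here is an insertion of an alkene into one rhodium-hydrogen bond of a cationic dihydride. At the start Rh3 carries two trimethylphosphine ligands and methanol. A neural network potential named OrbMol v2 gave the coordinates and energies. The whole is a singly charged cation, taken without a counterion. We label the alkene carbons: C2 is the terminal one, and C5 is the internal one. From C5 we trace a chain with a methyl branch and a hydroxyl group, ending in a fused bicyclic fragment that carries a ketone, an exocyclic methylene group and a further hydroxyl group. At the start the alkene is already lined up with the bond from Rh3 to H3.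

A forecaster who saw the kind of step, the drawing and a short note on the start, and no number, took the metal for a crowded cationic centre carrying two hydrides, two phosphines, methanol and the side-on alkene. It judged that this charge activated the alkene, while the hydrides kept the metal-hydrogen bonds reactive. The forecaster thought the passage of H3 to C2 needed only a compact motion, and it expected a modest barrier. It then saw reasons for something taller: the metal ended on internal C5, as a branched secondary alkyl pressed against the methyl groups of the phosphines, and it lost the donation of the alkene and gained a vacant site. Against this, it weighed the trade of a metal-hydrogen bond and an alkene pi bond for a strong carbon-hydrogen bond and a metal-carbon bond, and it counted on relief of crowding and on some agostic or weak hydroxyl contact to repay much of the cost. The forecaster settled on a nearly thermoneutral step, slightly uphill for a weak, hindered secondary alkyl bond. It placed the saddle early to central, with H3 still firmly held by the metal.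

Now we turn to the calculated path. OrbMol v2 imitates ωB97M-V/def2-TZVPD; a small network taught at this level on like steps corrected its electronic energies. Electronic energies contain no zero-point energy, while a hydrogen moves in this step. Values are gas-phase electronic energy, measured from the starting form. The calculation gives an activation barrier of 2.9 kcal/mol. The path was followed from one initial conformer. The guess for the barrier, 9.0 kcal/mol, was 6.1 kcal/mol too high. Counted from the start, the final form is 2.7 kcal/mol lower. The guess of 1.0 kcal/mol for the end minus the start lay 3.7 kcal/mol too high.

Now we take the atoms in turn. C2-H3 forms while Rh3-H3 and Rh3-C2 turn into an agostic contact. In the starting form Rh3-H3 is 1.57 Å, at the top of the barrier 1.62 Å, in the final form 1.85 Å. On Rh3-H3 at the transition state the forecaster named 1.68 Å, which is 0.06 Å too long. In the starting form Rh3-C2 is 2.27 Å, at the top of the barrier 2.24 Å, in the final form 2.32 Å. Rh3-C5 is 2.16 Å at the top of the barrier and 2.07 Å in the final form. C5-C2 comes to 1.42 Å at the top of the barrier, against 1.38 Å in the starting form and 1.50 Å in the final form. C2-H3 is 1.18 Å in the final form. The saddle-point length of C2-H3 is left out, as the method fixes it less well. The drawing leaves it out, but at the end H3 and C2 are still held by Rh3, an agostic contact. The angle Rh3-H3-C2 reads about 90° at the top of the barrier, against 73° in the starting form and 97° in the final form. In the starting form Rh3-P1 is 2.39 Å, at the top of the barrier 2.33 Å, in the final form 2.24 Å, while in the starting form Rh3-P6 is 2.27 Å, at the top of the barrier 2.31 Å, in the final form 2.37 Å.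

We finish by marking the limits of this picture on the board. One barrier of the step, forward or back, lies near the method's error. Forms with the ligands rearranged were not computed. The earlier and later steps of the cycle were not calculated.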